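Which bonds have to be made and broken in `C[C@:5]12[C@H](C(N)=O)C[C@H:9]([N:3]=[N:7]1)[N:4]=[N:8]2>>C[C:5]1=[N:7][N:3]=[CH:9]C[C@H]1C(N)=O.[N:4]#[N:8]`? Two single bonds have to break, C5-N8 and N4-C9, and no connection forms between atoms that were not already joined; every other change is a change of bond order.

Look at what you start from. C5 and C9 are the two bridgeheads of a bicycle, and three bridges of two atoms each run between them: N7 and N3 in one, N8 and N4 in the second, and in the third the carbon that bears the primary amide group and a methylene group. C5 carries the methyl group and is joined to the amide-bearing carbon; C9 carries a hydrogen and is joined to the methylene group. Any two bridges close a six-membered ring, so the drawn cage holds three such rings.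

What happens to the bridge of N8 and N4? C5-N8 breaks and N4-C9 breaks, so that bridge comes away whole. N8-N4, a double bond in the cage, rises to a triple bond, and the fragment departs as dinitrogen.

What stays behind? The ring of C5, N7, N3, C9, the methylene group and the amide-bearing carbon remains, still six-membered. C5-N7 rises to a double bond, C9-N3 rises to a double bond, and N3-N7 drops to a single bond. The product ring therefore holds two carbon-nitrogen double bonds joined through a nitrogen-nitrogen single bond.

Do the books balance? Count units of bond order: C5-N8, N4-C9 and N3-N7 each give up one, and C5-N7, C9-N3 and N8-N4 each take up one. C5 goes from four neighbours to three, and so does C9. The amide-bearing carbon has no changing bond and remains a stereocentre in the product.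

Each number in a solvent rests on single points at the gas-phase geometries, in electronic energy at B3LYP-D3(BJ)/def2-SVP, and is set against the gas phase; the barrier is counted from the minimum at the reactant end of the path; up to 0.5 kcal/mol counts as about the same. The calculation gives this step a barrier of 9.2 kcal/mol in the gas phase. Acetonitrile leaves the barrier unchanged to the tenth of a kcal/mol in the conductor-like model and raises it by 0.5 kcal/mol in SMD: both count as about the same as in the gas phase. Toluene raises the barrier by 0.1 kcal/mol in the conductor-like model and raises it by 0.4 kcal/mol in SMD: both count as about the same as in the gas phase. In the conductor-like model the barrier comes out about the same in acetonitrile and in toluene: 0.1 kcal/mol apart. The charges are IAO charges. The labelled atoms are the bridgehead carbons C5 and C9 and the four nitrogens N3, N4, N7 and N8, and at them C5-N8 and N4-C9 break, C5-N7 and C9-N3 rise to a double bond, N8-N4 rises to a triple bond and N3-N7 drops to a single bond. Signs aside, the labelled atoms bear about as much charge at the transition state as at the reactant end of the path. Take 100 steps computed alike whose labelled atoms bear about as much charge, signs aside, at the transition state: acetonitrile in the conductor-like model lowers the barrier in 51 of them, leaves it about the same in 33 and raises it in 16; this step is among the 33 with about the same barrier; in SMD acetonitrile leaves this step's barrier about the same.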